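`C/[N+:4]([CH2-:3])=[CH:1]/C#N.C[C:7]#[CH:6]>>C[N:4]1[CH2:3][C:7](C)=[CH:6][C@@H:1]1C#N`

`C/[N+:4]([CH2-:3])=[CH:1]/C#N.C[Si](C)(C)[C:7]#[CH:6]>>C[Si](C)(C)[C:7]1=[CH:6][C@@H:1](C#N)[N:4](C)[CH2:3]1`

Taken from left to right as drawn, each of the two reactions is a 1,3-dipolar cycloaddition of an azomethine ylide to an alkyne.

The single change between the two reactions lies in one group: the methyl member carries a methyl group on C7 of the alkyne, the trimethylsilyl member a trimethylsilyl group on that atom. On the left-hand side of each reaction stand two separate molecules: the azomethine ylide, with a negative charge drawn on the methylene carbon C3, a positive charge on N4, and N4 doubly bonded to C1, which bears the cyano group; and the terminal alkyne, with C6 and C7 joined by a triple bond. On the right-hand side stands one molecule, a five-membered ring of N4, C3, C7, C6 and C1, free of formal charges. In both members the right-hand side has two bonds that the left-hand side lacks: C1-C6 and C3-C7. The triple bond is gone, and C6-C7 is a double bond in the ring. The carbon-nitrogen double bond of the ylide is gone as well, and a single bond joins N4 to C1. The changed group sits directly on C7, an atom whose bonds change, on both sides: on an alkyne carbon at the left, and on a ring carbon bonded to C3 and C6 at the right.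

Both reaction energies are defined alike: the difference between the separate, relaxed molecules of the two sides, with the left-hand side subtracted; which member has the lower, that is the more negative, reaction energy is said only for differences above 1.0 kcal/mol; the four reaction energies are electronic energies, computed for the gas phase; the structures of reactants and products were optimised once, at B3LYP-D3(BJ)/def2-SVP, and both levels use them.

At B3LYP/def2-SVP the methyl member shows a reaction energy of -66.0 kcal/mol, the trimethylsilyl member one of -58.8 kcal/mol; the methyl member's reaction energy is the lower of the two, by 7.2 kcal/mol.

The methyl member's reaction energy at B3LYP-D3(BJ)/def2-SVP amounts to -72.2 kcal/mol, the trimethylsilyl member's to -66.8 kcal/mol, so that the methyl member lies 5.4 kcal/mol lower.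

On paper, the trimethylsilyl member's reaction forwards and the methyl member's backwards add up to an exchange, whose energy is the trimethylsilyl member's reaction energy less the methyl member's.

The shifts from B3LYP/def2-SVP to B3LYP-D3(BJ)/def2-SVP are -6.2 kcal/mol (the methyl member) and -8.0 kcal/mol (the trimethylsilyl member): the difference goes from +7.2 kcal/mol to +5.4 kcal/mol, a change of 1.8 kcal/mol.

For this class the count runs over 876 pairs, which draw on 582 reactions: 0.6 kcal/mol is the median size of a difference's change, 7.5 kcal/mol that of a reaction energy's shift; in eight pairs out of ten the change is 1.2 kcal/mol or less; for the 784 pairs that can be ranked at B3LYP/def2-SVP, the ranking at B3LYP-D3(BJ)/def2-SVP is the same in 755, reversed in none and too close to call in 29; this pair was itself counted for the class.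

If a further pair from the class is to be judged, take the difference at B3LYP-D3(BJ)/def2-SVP to be its value at B3LYP/def2-SVP: within 1.2 kcal/mol of that value eight times out of ten; the ranking is kept in 755 of 784 ranked pairs; one reaction energy alone shifts by 7.5 kcal/mol in the median, at least double the 0.6 kcal/mol of a difference; what is measured is the change of level, not the error of either level.

Carried over unchanged, this pair's difference would be off by 1.8 kcal/mol, outside the 1.2 kcal/mol allowed; at B3LYP/def2-SVP as at B3LYP-D3(BJ)/def2-SVP, the lower reaction energy belongs to the methyl member.

How often such an estimate holds was counted on some computed cases of the class; for further cases it may hold less often.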